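Drawing first: `Br[C:2]([CH:3]=[CH2:8])=[CH2:1].Cc1ccc(C[CH:7]=[O:4])cc1>>Cc1ccc(C[C@H:7]2[CH2:1][C:2](Br)=[CH:3][CH2:8][O:4]2)cc1`. Bromine sits on C2, between C1 and C3. C1 and C8 are the two methylene ends of the diene, and C3 carries one hydrogen. On the other partner, C7 is the carbonyl carbon, with O4 as its oxygen, and a methylene group joins C7 to a benzene ring with a methyl group in the para position. Two bonds form, C1-C7 and C8-O4, so the product has a new six-membered ring of C7, C1, C2, C3, C8 and O4. C2-C3 rises to a double bond, while C1-C2, C3-C8 and C7-O4 each drop to a single bond. The bromine stays on C2.

As drawn, from left to right, this step is a hetero-Diels-Alder reaction of a diene with a heterodienophile.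

The saddle point and the minima on both sides were optimised at B3LYP-D3(BJ)/def2-SVP, and every other level here is a single point on those geometries. At the saddle point the reacting atoms form a ring of six atoms, and the shape is endo. How high is the barrier at each level, and what does the reaction energy come to?

Energies are given in electronic energy at B3LYP-D3(BJ)/def2-SVP in the gas phase and a barrier is counted from the separated molecules, unless something else is named. The starting point for this step is a barrier of 17.7 kcal/mol above the separated molecules, in electronic energy at B3LYP-D3(BJ)/def2-SVP in the gas phase. Alongside it stands a reaction energy of -29.3 kcal/mol between the separate, relaxed molecules of the two sides, in electronic energy at B3LYP-D3(BJ)/def2-SVP in the gas phase.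

Now a change of basis set alone. The first single point gives a barrier of 17.1 kcal/mol above the separated molecules, in electronic energy at B3LYP-D3(BJ)/6-31G(d)//B3LYP-D3(BJ)/def2-SVP in the gas phase. For the two sides it gives a reaction energy of -29.8 kcal/mol between the separate, relaxed molecules of the two sides, in electronic energy at B3LYP-D3(BJ)/6-31G(d)//B3LYP-D3(BJ)/def2-SVP in the gas phase. From B3LYP-D3(BJ)/def2-SVP to B3LYP-D3(BJ)/6-31G(d)//B3LYP-D3(BJ)/def2-SVP the barrier, counted from the separated molecules, moves by 0.6 kcal/mol: the two values count as about the same; both barriers are in electronic energy in the gas phase.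

The second basis set brings a barrier of 21.8 kcal/mol above the separated molecules, in electronic energy at B3LYP-D3(BJ)/def2-TZVP//B3LYP-D3(BJ)/def2-SVP in the gas phase. The two sides then stand at a reaction energy of -22.5 kcal/mol between the separate, relaxed molecules of the two sides, in electronic energy at B3LYP-D3(BJ)/def2-TZVP//B3LYP-D3(BJ)/def2-SVP in the gas phase. From B3LYP-D3(BJ)/def2-SVP to B3LYP-D3(BJ)/def2-TZVP//B3LYP-D3(BJ)/def2-SVP the barrier, counted from the separated molecules, rises by 4.1 kcal/mol; both barriers are in electronic energy in the gas phase.

Now the basis set goes back to that of the geometry, and the dispersion term comes off. This single point has a barrier of 27.4 kcal/mol above the separated molecules, in electronic energy at B3LYP/def2-SVP//B3LYP-D3(BJ)/def2-SVP in the gas phase. Its counterpart for the two sides is a reaction energy of -22.8 kcal/mol between the separate, relaxed molecules of the two sides, in electronic energy at B3LYP/def2-SVP//B3LYP-D3(BJ)/def2-SVP in the gas phase. From B3LYP-D3(BJ)/def2-SVP to B3LYP/def2-SVP//B3LYP-D3(BJ)/def2-SVP the barrier, counted from the separated molecules, rises by 9.7 kcal/mol; both barriers are in electronic energy in the gas phase.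

The last single point uses a different functional, with the basis set of the second one. Here the step has a barrier of 24.9 kcal/mol above the separated molecules, in electronic energy at ωB97X-D/def2-TZVP//B3LYP-D3(BJ)/def2-SVP in the gas phase. The two sides come out at a reaction energy of -29.0 kcal/mol between the separate, relaxed molecules of the two sides, in electronic energy at ωB97X-D/def2-TZVP//B3LYP-D3(BJ)/def2-SVP in the gas phase. From B3LYP-D3(BJ)/def2-SVP to ωB97X-D/def2-TZVP//B3LYP-D3(BJ)/def2-SVP the barrier, counted from the separated molecules, rises by 7.2 kcal/mol; both barriers are in electronic energy in the gas phase.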